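The bonds to be broken and made are read from the atom labels of the drawn step, `COC(=O)[C:7]1=[C:2](c2ccco2)[CH2:9][C:4](=[O:6])[CH2:3]1>>COC(=O)[C:7]([C:2](c1ccco1)=[CH2:9])=[CH2:3].[C-:4]#[O+:6]`. The step drawn here, read from left to right, is a cheletropic loss of carbon monoxide from a cyclic ketone to a diene. The reactant, `COC(=O)[C:7]1=[C:2](c2ccco2)[CH2:9][C:4](=[O:6])[CH2:3]1`, is a five-membered carbocyclic ketone that also holds one carbon-carbon double bond in its ring. Its carbonyl carbon is C4, double-bonded to O6 and single-bonded to the two methylene carbons C9 and C3. The ring double bond joins C2 and C7; C2 is linked to C9, and C7 is linked to C3. C7 carries a methyl ester group, attached through the carbonyl carbon of the ester. C2 carries a furan ring, attached through the furan carbon next to the furan oxygen. Two single bonds must break: C9-C4 and C3-C4. The ring is then gone, and two molecules stand on the product side. One is `[CH2:3]=[C:7]([C:2](=[CH2:9])c1ccco1)C(=O)OC`, an open-chain diene, in which C9 and C3 are the two methylene ends. The other is `[C-:4]#[O+:6]`, carbon monoxide, drawn with a formal negative charge on C4 and a formal positive charge on O6. No bond forms between atoms that are unbonded in the reactant. C9-C2 rises to a double bond, and C7-C3 rises to a double bond. C2-C7 drops to a single bond. C4-O6 rises to a triple bond. Energies, geometries and harmonic frequencies alike come from B3LYP-D3(BJ)/def2-SVP, gas phase; each reaction energy is the difference between the separate, relaxed molecules of the two sides: what the product side has, less what the reactant side has; throughout this class one molecule becomes two; 298.15 K, every species an ideal gas at 1 atm. This step's reaction energy is 37.7 kcal/mol in electronic energy and 22.4 kcal/mol in free energy: a correction of -15.3 kcal/mol. By itself the entropy term is -12.5 kcal/mol: each of the two products has translation and rotation of its own, where the one reactant had a single share; beside the entropy term stands -2.8 kcal/mol of zero-point energy and thermal enthalpy. Over 8,144 computed steps of every class in which one molecule becomes two (up to 24 non-hydrogen atoms), around a median of -15.1 kcal/mol, four in five of the corrections lie from -17.1 kcal/mol to -13.3 kcal/mol; a step of an unknown class can go by this: take 15.1 kcal/mol off its electronic reaction energy, give or take 2.0 kcal/mol. The margin is too narrow for some kinds of splitting, though, which take off about 18 kcal/mol. Narrowed to this class (454 counted steps) the median correction is -14.8 kcal/mol and four in five fall between -15.3 kcal/mol and -14.1 kcal/mol; the step told here stands at the lower end of that range. The reaction energy in free energy of a further step of this class is estimated by its electronic reaction energy less 14.8 kcal/mol, the margin being 0.7 kcal/mol, as far as that range reaches from the median; the margins told here describe the correction's spread, not the reaction energy's accuracy. For this step the count of molecules alone leads to 22.6 kcal/mol, the calculation to 22.4 kcal/mol: a gap of 0.2 kcal/mol, inside the count's margin of 2.0 kcal/mol. By the class's median, 37.7 kcal/mol less 14.8 kcal/mol, the estimate for this step is 22.9 kcal/mol: a gap of 0.5 kcal/mol to the computed 22.4 kcal/mol, inside the class's margin of 0.7 kcal/mol; of the two the rule by the count of molecules lands nearer. For steps much like this one the more reliable ωB97M-V/def2-TZVP puts the electronic reaction energy about 7 kcal/mol lower than B3LYP-D3(BJ)/def2-SVP does, which would make it about +31 kcal/mol for this step.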